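`c1ccc([N+:9](=[CH2:6])[O-:2])cc1.CC(=O)N[CH:3]=[CH2:7]`

Notes to self, structures first. On the nitrone side, C6 is a bare methylene end bonded to N9, N9 carries the phenyl group, and O2 on N9 bears the formal negative charge. On the alkene side, C3 carries the acetamido group through its nitrogen and C7 is a plain methylene end. Written out in full: `c1ccc([N+:9](=[CH2:6])[O-:2])cc1.CC(=O)N[CH:3]=[CH2:7]>>CC(=O)N[C@H:3]1[CH2:6][N:9](c2ccccc2)[O:2][CH2:7]1`

The step drawn here, read from left to right, is a 1,3-dipolar cycloaddition of a nitrone to an alkene.

Reading the drawing: C6-C3 forms and O2-C7 forms. C6-N9 drops to a single bond, and C3-C7 drops to a single bond. The product ring holds five atoms, C3, C6, N9, O2 and C7, with the acetamido group still on C3 and the phenyl group still on N9.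

Now the blind forecast, barrier side. The forecaster reasoned that the lone pair on the acetamido nitrogen raises the donor orbital of the alkene enough for a reasonably matched pairing with the nitrone. It reasoned that both pi bonds must distort into a bent geometry before the new bonds develop, and that the conjugation of the alkene with the amide adds some reorganization cost. For the overall energy, the forecaster expected the exchange of two pi bonds for two new single bonds to release a lot of energy. The new five-membered ring should carry little penalty, while the weak nitrogen-oxygen bond that stays should keep the gain in check. Losing the conjugation of the alkene should trim it somewhat.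

Time for numbers. Unless the sentence names something else, read every energy as electronic energy at ωB97M-V/def2-TZVP on geometries from B3LYP-D3(BJ)/def2-SVP in the gas phase and every barrier as measured from the separated molecules.

The transition state is the exo one, with the reacting atoms in a ring of five. The calculation gives a barrier that comes to 11.5 kcal/mol above the separated molecules, in electronic energy at ωB97M-V/def2-TZVP//B3LYP-D3(BJ)/def2-SVP in the gas phase. The blind forecast of 14.0 kcal/mol for the barrier in electronic energy above the separated molecules at ωB97M-V/def2-TZVP//B3LYP-D3(BJ)/def2-SVP in the gas phase lies 2.5 kcal/mol over the calculated value.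

Next, the kinds of energy, one at a time. Zero-point energy is the vibrational energy that a molecule keeps even at absolute zero. With that term included, the saddle point has a barrier that comes to 13.0 kcal/mol above the separated molecules, in electronic energy with zero-point energy at ωB97M-V/def2-TZVP//B3LYP-D3(BJ)/def2-SVP in the gas phase. Enthalpy comes next, with a barrier that comes to 12.4 kcal/mol above the separated molecules, in enthalpy at ωB97M-V/def2-TZVP//B3LYP-D3(BJ)/def2-SVP in the gas phase. At B3LYP-D3(BJ)/def2-SVP in the gas phase, enthalpy in place of electronic energy moves the barrier, counted from the separated molecules, by 0.9 kcal/mol: the two values count as about the same.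

Free energy is the big step in this sequence. The harmonic treatment gives a barrier that comes to 26.1 kcal/mol above the separated molecules, in free energy (harmonic, 1 atm) at ωB97M-V/def2-TZVP//B3LYP-D3(BJ)/def2-SVP in the gas phase. At B3LYP-D3(BJ)/def2-SVP in the gas phase, free energy (harmonic, 1 atm) in place of electronic energy raises the barrier, counted from the separated molecules, by 14.6 kcal/mol. The low-mode treatment gives a barrier that comes to 27.1 kcal/mol above the separated molecules, in free energy (low modes after Grimme, 1 atm) at ωB97M-V/def2-TZVP//B3LYP-D3(BJ)/def2-SVP in the gas phase.

The standard state is the last thing on the list. The harmonic treatment there has a barrier that comes to 24.2 kcal/mol above the separated molecules, in free energy (harmonic, 1 M) at ωB97M-V/def2-TZVP//B3LYP-D3(BJ)/def2-SVP in the gas phase. The low-mode treatment there has a barrier that comes to 25.2 kcal/mol above the separated molecules, in free energy (low modes after Grimme, 1 M) at ωB97M-V/def2-TZVP//B3LYP-D3(BJ)/def2-SVP in the gas phase.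

On to where the step leads. The step has a reaction energy of -28.5 kcal/mol between the minima at the two ends of the path, in electronic energy at ωB97M-V/def2-TZVP//B3LYP-D3(BJ)/def2-SVP in the gas phase. A second figure is a reaction energy of -22.9 kcal/mol between the minima at the two ends of the path, in electronic energy at B3LYP-D3(BJ)/def2-SVP in the gas phase. A third is a reaction energy of -37.5 kcal/mol between the separate, relaxed molecules of the two sides, in electronic energy at ωB97M-V/def2-TZVP//B3LYP-D3(BJ)/def2-SVP in the gas phase. The blind forecast of -28.0 kcal/mol for the reaction energy in electronic energy between the separate, relaxed molecules of the two sides at ωB97M-V/def2-TZVP//B3LYP-D3(BJ)/def2-SVP in the gas phase lies 9.5 kcal/mol over the calculated value.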